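The step is drawn as `Fc1ccc([C:7]#[N+:4][CH2-:8])cc1.CC[C:5]#[CH:1]>>CC[C:5]1=[CH:1][C:7](c2ccc(F)cc2)=[N:4][CH2:8]1`. C7 carries a fluorophenyl group, with the fluorine para to C7, and is joined by a triple bond to N4, which bears the formal positive charge. N4 is bonded to C8, a methylene end with the formal negative charge. In the other partner, C5 carries an ethyl group, C1 carries one hydrogen, and the two are joined by a triple bond.

Which bonds must form? On the right, C7-C1 is a new bond and C8-C5 is a new bond, so the atoms C5, C1, C7, N4 and C8 make up a five-membered ring. C1-C5 and C7-N4, drawn triple on the left, are drawn double in that ring. C5 keeps its ethyl group and C7 keeps its fluorophenyl group. The step drawn here, read from left to right, is a 1,3-dipolar cycloaddition of a nitrile ylide to an alkyne.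

Where does the geometry come from? The saddle point and the minima on both sides were optimised at B3LYP-D3(BJ)/def2-SVP, and every other level named below is a single point on those geometries. How far does the barrier differ from level to level, and in which direction for each one? And what of the reaction energy? Here the level is B3LYP-D3(BJ)/def2-SVP in the gas phase, energies are told in electronic energy and a barrier is measured from the separated molecules, save where something else is named.

The first level to ask about is M06-2X/6-31G(d). Set against B3LYP-D3(BJ)/def2-SVP, M06-2X/6-31G(d)//B3LYP-D3(BJ)/def2-SVP moves the barrier, counted from the separated molecules, by 1.0 kcal/mol: the two values count as about the same; both barriers are in electronic energy in the gas phase.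

Next in that series stands M06-2X/6-311+G(d,p). Set against B3LYP-D3(BJ)/def2-SVP, M06-2X/6-311+G(d,p)//B3LYP-D3(BJ)/def2-SVP raises the barrier, counted from the separated molecules, by 2.6 kcal/mol; both barriers are in electronic energy in the gas phase.

The series closes with M06-2X/def2-TZVP. Set against B3LYP-D3(BJ)/def2-SVP, M06-2X/def2-TZVP//B3LYP-D3(BJ)/def2-SVP raises the barrier, counted from the separated molecules, by 3.3 kcal/mol; both barriers are in electronic energy in the gas phase.

A second series opens with PBE0-D3(BJ)/def2-SVP. Set against B3LYP-D3(BJ)/def2-SVP, PBE0-D3(BJ)/def2-SVP//B3LYP-D3(BJ)/def2-SVP moves the barrier, counted from the separated molecules, by 0.8 kcal/mol: the two values count as about the same; both barriers are in electronic energy in the gas phase.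

It closes with PBE0-D3(BJ)/def2-TZVP. Set against B3LYP-D3(BJ)/def2-SVP, PBE0-D3(BJ)/def2-TZVP//B3LYP-D3(BJ)/def2-SVP moves the barrier, counted from the separated molecules, by 0.3 kcal/mol: the two values count as about the same; both barriers are in electronic energy in the gas phase.

With the direction of each shift settled, what are the barriers themselves? The starting value is a barrier that comes to 7.1 kcal/mol above the separated molecules, in electronic energy at B3LYP-D3(BJ)/def2-SVP in the gas phase. The first series opens with a barrier that comes to 8.1 kcal/mol above the separated molecules, in electronic energy at M06-2X/6-31G(d)//B3LYP-D3(BJ)/def2-SVP in the gas phase. Next comes a barrier that comes to 9.7 kcal/mol above the separated molecules, in electronic energy at M06-2X/6-311+G(d,p)//B3LYP-D3(BJ)/def2-SVP in the gas phase. That series ends with a barrier that comes to 10.4 kcal/mol above the separated molecules, in electronic energy at M06-2X/def2-TZVP//B3LYP-D3(BJ)/def2-SVP in the gas phase. The second series holds a barrier that comes to 6.3 kcal/mol above the separated molecules, in electronic energy at PBE0-D3(BJ)/def2-SVP//B3LYP-D3(BJ)/def2-SVP in the gas phase. Its other member has a barrier that comes to 7.4 kcal/mol above the separated molecules, in electronic energy at PBE0-D3(BJ)/def2-TZVP//B3LYP-D3(BJ)/def2-SVP in the gas phase.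

Now the reaction energies, in the same order of levels. Making the ring from the two open-chain partners carries a -93.3 kcal/mol reaction energy between the separate, relaxed molecules of the two sides, in electronic energy at B3LYP-D3(BJ)/def2-SVP in the gas phase. The first series begins with a -99.4 kcal/mol reaction energy between the separate, relaxed molecules of the two sides, in electronic energy at M06-2X/6-31G(d)//B3LYP-D3(BJ)/def2-SVP in the gas phase. Then comes a -92.9 kcal/mol reaction energy between the separate, relaxed molecules of the two sides, in electronic energy at M06-2X/6-311+G(d,p)//B3LYP-D3(BJ)/def2-SVP in the gas phase. After it stands a -91.5 kcal/mol reaction energy between the separate, relaxed molecules of the two sides, in electronic energy at M06-2X/def2-TZVP//B3LYP-D3(BJ)/def2-SVP in the gas phase. The second series begins with a -104.1 kcal/mol reaction energy between the separate, relaxed molecules of the two sides, in electronic energy at PBE0-D3(BJ)/def2-SVP//B3LYP-D3(BJ)/def2-SVP in the gas phase. It ends with a -99.6 kcal/mol reaction energy between the separate, relaxed molecules of the two sides, in electronic energy at PBE0-D3(BJ)/def2-TZVP//B3LYP-D3(BJ)/def2-SVP in the gas phase.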